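Student: Here is a step, `[H]/N=[CH:7]/[CH:1]=[N:8]/N>>N=[C:7]=[CH:1][NH:8]N`. Which bonds change in it, and what do I allow for on the barrier of a next step of its class?

Tutor: Begin with what sits on the reacting atoms as drawn. C7 bears H7 and a doubly bonded nitrogen that carries one hydrogen of its own; its neighbour C1 bears a single hydrogen; N8 bears an amino group. What is called its class here: steps of two public data sets, computed anew, whose bonds form, break and change in order between the same elements and in the same pattern as this one's.

Now take the reactant as a whole. It is an open chain of five heavy atoms, two carbons and three nitrogens, with no ring in it and no formal charge on any atom. From one end the chain runs through the imine nitrogen to C7, then to C1, then to N8, and it ends at the amino nitrogen. Two double bonds stand in it, one from the imine nitrogen to C7 and one from C1 to N8, and the single bond C1-C7 lies between them. The reactant is thus an imine at its C7 end and a hydrazone at its N8 end.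

The reacting atoms are C7, C1, N8 and H7. H7 passes from C7 to N8, across C1; as drawn, C7 and N8 are not bonded to each other. Four bonds change. C7-H7 breaks. N8-H7 forms. C1-C7 rises to a double bond. C1-N8 drops to a single bond. At the saddle point the reacting atoms form a ring of four atoms. The nitrogen-nitrogen bond and the hydrogen on C1 are untouched.

The product `N=[C:7]=[CH:1][NH:8]N` is a ketenimine: C7 now bears two double bonds, to C1 and to the imine nitrogen, and no hydrogen, while N8 now bears the former H7, the amino group and a single bond to C1.

Barriers from the minimum at the reactant end of the path, in electronic energy, in the gas phase, on geometries optimised at B3LYP-D3(BJ)/def2-SVP. -0.9 kcal/mol: by so much this step's barrier moves from M06-2X/def2-TZVP, 77.0 kcal/mol, to ωB97M-V/def2-TZVP, 76.1 kcal/mol. Eight of ten of the 90 steps of its class computed alike show a move between -1.3 kcal/mol and -0.3 kcal/mol, with a median of -0.9 kcal/mol: this step lies inside that span. The barrier at M06-2X/def2-TZVP with the class's median added came within 0.6 kcal/mol of the barrier at ωB97M-V/def2-TZVP in eight of ten or more of these steps: allow for as much on a next step of the class. For this step too the sum came within the allowance: 76.1 kcal/mol, 0.0 kcal/mol from its barrier at ωB97M-V/def2-TZVP; taken as it is, the barrier at M06-2X/def2-TZVP misses that at ωB97M-V/def2-TZVP by 0.9 kcal/mol; this step is one of the 90 steps counted.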